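`CO/[CH:6]=[CH:2]/[CH:8]=[CH2:5].C=C[CH:3]=[O:7]`

Two bonds have to be made in this step: C5-C3 forms between the methylene end of the diene `[CH2:5]=[CH:8]/[CH:2]=[CH:6]/OC` and the carbonyl carbon of `C=C[CH:3]=[O:7]`, and C6-O7 forms between the carbon that bears the methoxy group and the carbonyl oxygen. No bond is broken outright. Within the diene, C5-C8 drops to a single bond, C2-C6 drops to a single bond, and C8-C2 rises to a double bond. In the aldehyde, C3-O7 drops to a single bond. The vinyl group on C3 takes no part and is carried unchanged into the product `C=C[C@H]1CC=C[C@H](OC)O1`, a six-membered ring that holds one oxygen atom, with the vinyl group on one carbon next to that oxygen and the methoxy group on the other. With its labels the whole step is written `CO/[CH:6]=[CH:2]/[CH:8]=[CH2:5].C=C[CH:3]=[O:7]>>C=C[C@H:3]1[CH2:5][CH:8]=[CH:2][C@H:6](OC)[O:7]1`.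

At the saddle point the reacting atoms C5, C8, C2, C6, O7 and C3 form a ring of six atoms, and the arrangement located is the exo one. The saddle point and the minima on both sides were optimised at B3LYP-D3(BJ)/def2-SVP; every other level discussed below is a single point on those structures.

What remains open is a matter of numbers. How high is the barrier at the level of the geometry? What do the two other levels give for the same saddle point? How far does each of them stand from the first value? As to conventions, the level is B3LYP-D3(BJ)/def2-SVP in the gas phase and the energies are given in electronic energy, unless something else is named; a barrier is counted from the separated molecules.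

For the climb from diene and aldehyde to the saddle point, the calculation returns a barrier of 18.1 kcal/mol in electronic energy above the separated molecules at B3LYP-D3(BJ)/def2-SVP in the gas phase. Kept to the same basis set, the second treatment yields a barrier of 20.8 kcal/mol in electronic energy above the separated molecules at ωB97X-D/def2-SVP//B3LYP-D3(BJ)/def2-SVP in the gas phase. The third treatment of this saddle point leads to a barrier of 22.7 kcal/mol in electronic energy above the separated molecules at ωB97X-D/6-311+G(d,p)//B3LYP-D3(BJ)/def2-SVP in the gas phase.

The reaction energies form a separate matter. The optimisation level has a reaction energy in electronic energy between the separate, relaxed molecules of the two sides at B3LYP-D3(BJ)/def2-SVP in the gas phase that comes to -25.2 kcal/mol. The next entry is a reaction energy in electronic energy between the separate, relaxed molecules of the two sides at ωB97X-D/def2-SVP//B3LYP-D3(BJ)/def2-SVP in the gas phase that comes to -31.4 kcal/mol. The remaining entry is a reaction energy in electronic energy between the separate, relaxed molecules of the two sides at ωB97X-D/6-311+G(d,p)//B3LYP-D3(BJ)/def2-SVP in the gas phase that comes to -26.1 kcal/mol.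

The shifts of the barrier against the level of the geometry come in the same order. Going from B3LYP-D3(BJ)/def2-SVP to ωB97X-D/def2-SVP//B3LYP-D3(BJ)/def2-SVP, in electronic energy in the gas phase, raises the barrier, counted from the separated molecules, by 2.7 kcal/mol. Going from B3LYP-D3(BJ)/def2-SVP to ωB97X-D/6-311+G(d,p)//B3LYP-D3(BJ)/def2-SVP, in electronic energy in the gas phase, raises the barrier, counted from the separated molecules, by 4.5 kcal/mol.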